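What can be said about this barrier before anything is computed for this molecule? Start with the drawings. One partner is `C[C-:1]=[NH2+:7]`, with a formal negative charge on C1 and a formal positive charge on N7. The other partner is `C#C[CH:3](C)O`, a small alcohol in which C3 carries H3, the oxygen, a terminal alkyne and one further carbon. The product is `C#C[C:3](C)(O)[CH:1](C)[NH2:7]`. Reading from left to right, C3-H3 breaks, C1-H3 forms and C3-C1 forms, so C1 ends up inserted between C3 and the hydrogen that C3 used to hold. The C1-N7 link is drawn double in the reactant, and C1-N7 drops to a single bond in the product, where the formal charges are gone. The three atoms C1, C3 and H3 make up a triangle at the transition state, and N7 sits outside that triangle.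

To what set of related reactions does this one belong? What makes these reactions one class: C1-H3 and C3-C1 form, C3-H3 breaks, and C1-N7 changes its bond order; two reactant molecules; the RGD1 data set, computed anew at B3LYP-D3(BJ)/def2-SVP. Nothing else is shared by rule. The numbers of the class are counted over 36 of the reactions of this class from the RGD1 data set that we have computed anew, each with a path of our own that joins its two ends.

Before energies come in, a word on bookkeeping: unless something else is named, an energy here is an electronic energy at ωB97M-V/def2-TZVP on geometries from B3LYP-D3(BJ)/def2-SVP in the gas phase, and a barrier is counted from the complex of the two partners. The middle of the set is a median barrier of the class of 29.7 kcal/mol in electronic energy above the complex of the two partners. Toward the upper end stands a 90th-percentile barrier of the class of 39.7 kcal/mol. Beside these barriers the set has a median reaction energy of the class of -51.1 kcal/mol in electronic energy.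

What does that give for the present case? Here the class card's estimate of 29.7 kcal/mol for the barrier in electronic energy above the complex of the two partners at ωB97M-V/def2-TZVP//B3LYP-D3(BJ)/def2-SVP in the gas phase, made without this reaction, came out 1.8 kcal/mol too low. How reliable is such a shortcut across the set? The test gives a mean absolute error of 5.3 kcal/mol for the card's own estimate of the barrier in electronic energy (the median of the other members), each member left out in turn. By a stricter count, for 33% of the members the left-out estimate lies within two kcal/mol of the calculated barrier.

Now the molecule itself. For the climb the calculation finds a barrier of 31.5 kcal/mol in electronic energy above the complex of the two partners at ωB97M-V/def2-TZVP//B3LYP-D3(BJ)/def2-SVP in the gas phase. From one end of the path to the other it returns a reaction energy of -41.1 kcal/mol in electronic energy between the minima at the two ends of the path at ωB97M-V/def2-TZVP//B3LYP-D3(BJ)/def2-SVP in the gas phase.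

Where along the path does the saddle point lie, and which of the bonds has moved? For the words on progress, bond orders are Wiberg bond orders in the IAO basis, at B3LYP-D3(BJ)/def2-SVP. On the position, the transition state is central. Of the two new bonds, C1-H3 is further along than C3-C1 at the transition state. As for the bond being given up, at the transition state, C3-C1 is less advanced than C3-H3.

How do the distances look? The set has, at its short end, a 10th-percentile C1-H3 length of 1.18 Å at the transition states of the class and a 10th-percentile C3-H3 length of 1.36 Å. The optimised saddle point of this reaction has lengths of 1.29 Å for C1-H3 and 2.55 Å for C3-C1 and 1.42 Å for C3-H3 at the transition state. For the hydrogen arriving at C1, the class card's estimate of 1.22 Å for C1-H3 at the transition state, made without this reaction, came out 0.07 Å too short. For the hydrogen leaving C3, the class card's estimate of 1.45 Å for C3-H3 at the transition state, made without this reaction, came out 0.03 Å too long. For the carbon-carbon contact, the class card's estimate of 2.29 Å for C3-C1 at the transition state, made without this reaction, came out 0.26 Å too short.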